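In `[CH:9]#[N+:8][S-:2].COC(=O)[C:5]#[N:3]>>COC(=O)[c:5]1[s:2][n:8][cH:9][n:3]1`, two bonds have to form, C9-N3 and S2-C5. The step drawn here, read from left to right, is a 1,3-dipolar cycloaddition of a nitrile sulfide to a nitrile. Partner A is `[CH:9]#[N+:8][S-:2]`, which bears S2, N8 and C9, and partner B is `COC(=O)[C:5]#[N:3]`, which bears N3 and C5.

Which atoms take up the new bonds? S2 is bonded to N8 and N8 to C9, so S2 and C9 are the two ends of that chain. N8 carries a formal positive charge and S2 a formal negative one. In partner B, C5 and N3 are the two ends of the triple bond, with the ester group on C5. C9 carries a hydrogen.

Does anything have to break? No bond is drawn as cut outright. C9-N8 and N3-C5 are triple as drawn, and both end up as bonds of the ring. The product has a five-membered ring.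

What separates the reacting atoms at the saddle point? The optimised structure has lengths of 2.05 Å for C9-N3 and 2.71 Å for S2-C5 at the transition state. The ring closes with C9-N3 measuring 1.36 Å at the product end of the path and S2-C5 measuring 1.74 Å.

By bond order is meant the Wiberg bond order in the IAO basis, by charge the IAO charge, at B3LYP-D3(BJ)/def2-SVP. How far have the two forming bonds come at the saddle point? The transition state carries a C9-N3 bond order of 0.31 at the transition state and an S2-C5 bond order of 0.22. C9-N3 stands at 24% of its change in bond order, and S2-C5 stands at 18% of its change in bond order. On average the two forming bonds stand at 21% of their change in bond order. This is an early transition state.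

And the two triple bonds of the partners? The same structure holds a C9-N8 bond order of 2.27 at the transition state and an N3-C5 bond order of 2.60. Is there an intermediate on the way? The path has a single stage.

Which partner gives electrons to the other? Two pairings of frontier orbitals are open. The gap from the HOMO of partner A to the LUMO of partner B at B3LYP-D3(BJ)/def2-SVP, 4.2 eV, is smaller than the gap from the HOMO of partner B to the LUMO of partner A at B3LYP-D3(BJ)/def2-SVP, 8.2 eV. On partner A, the reactant end of the path shows a charge of -0.04 e on C9 at the reactant end of the path and a charge of -0.09 e on S2. The transition state shows a charge of 0.03 e on C9 at the transition state and a charge of 0.01 e on S2.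

Energies come next. What follows is free energy (harmonic, 1 M) at ωB97X-D/def2-SVP on geometries from B3LYP-D3(BJ)/def2-SVP in the gas phase wherever nothing else is named, with each barrier counted from the complex of the two partners. What does it cost to bend each partner into its shape at the saddle point? The electronic distortion energy of partner B at B3LYP-D3(BJ)/def2-SVP in the gas phase, 2.9 kcal/mol, is smaller than that of partner A, 13.6 kcal/mol. Against this cost stands an electronic interaction energy of -14.9 kcal/mol between the two distorted partners at the transition state at B3LYP-D3(BJ)/def2-SVP in the gas phase.

How high is the climb from the complex? The calculation arrives at a barrier of 14.5 kcal/mol in free energy (harmonic, 1 M) above the complex of the two partners at ωB97X-D/def2-SVP//B3LYP-D3(BJ)/def2-SVP in the gas phase.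

Where does the step end? The path closes with a reaction energy in free energy (harmonic, 1 M) between the minima at the two ends of the path at ωB97X-D/def2-SVP//B3LYP-D3(BJ)/def2-SVP in the gas phase that comes to -51.0 kcal/mol.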